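`C[C:1]1=[C:3](C)[C@H:6](C2CC2)[C:4]1=O`

What has to be known before any energy is quoted? To begin with, what is drawn: a methyl group sits on C1 and another on C3, a cyclopropyl group and one hydrogen sit on C6, and the carbonyl carbon C4 lies next to C6, in `C[C:1]1=[C:3](C)[C@H:6](C2CC2)[C:4]1=O>>C[C:1](/[C:3](C)=[CH:6]/C1CC1)=[C:4]=O`. On the left, the four carbons C1, C3, C6 and C4 make up a four-membered ring, and on the right that ring is gone. One bond breaks, C4-C6. In the drawing, C1-C3 drops to a single bond, while C3-C6 and C4-C1 each rise to a double bond. The step drawn here, read from left to right, is an electrocyclic ring opening of a cyclobutenone to a vinylketene.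

None of this tells us how high the saddle point lies. And how far does that height differ from one level to another? The saddle point and the minima on both sides were optimised at B3LYP-D3(BJ)/def2-SVP, and every other level here is a single point on those geometries. From here on, energies are given in electronic energy at B3LYP-D3(BJ)/def2-SVP in the gas phase and a barrier is counted from the reactant at its lowest located minimum, unless something else is named.

What, then, does the geometry's own level give? The opening of the ring costs a 27.1 kcal/mol barrier above the reactant at its lowest located minimum, in electronic energy at B3LYP-D3(BJ)/def2-SVP in the gas phase. A sceptic asks at once what each other level gives for the same structures. The first single point yields a 27.0 kcal/mol barrier above the reactant at its lowest located minimum, in electronic energy at B3LYP/6-31G(d)//B3LYP-D3(BJ)/def2-SVP in the gas phase. The next one yields a 25.3 kcal/mol barrier above the reactant at its lowest located minimum, in electronic energy at B3LYP-D3(BJ)/def2-TZVP//B3LYP-D3(BJ)/def2-SVP in the gas phase. A third arrives at a 30.0 kcal/mol barrier above the reactant at its lowest located minimum, in electronic energy at M06-2X/6-311+G(d,p)//B3LYP-D3(BJ)/def2-SVP in the gas phase. The last of them comes to a 30.7 kcal/mol barrier above the reactant at its lowest located minimum, in electronic energy at ωB97X-D/def2-TZVP//B3LYP-D3(BJ)/def2-SVP in the gas phase.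

And how do the two ends of the step stand against each other? The geometry's own level returns a reaction energy that comes to 3.2 kcal/mol between the reactant and the product, each at its lowest located minimum, in electronic energy at B3LYP-D3(BJ)/def2-SVP in the gas phase. The first single point has a reaction energy that comes to 3.8 kcal/mol between the reactant and the product, each at its lowest located minimum, in electronic energy at B3LYP/6-31G(d)//B3LYP-D3(BJ)/def2-SVP in the gas phase. The next one has a reaction energy that comes to 0.4 kcal/mol between the reactant and the product, each at its lowest located minimum, in electronic energy at B3LYP-D3(BJ)/def2-TZVP//B3LYP-D3(BJ)/def2-SVP in the gas phase. The third returns a reaction energy that comes to 3.5 kcal/mol between the reactant and the product, each at its lowest located minimum, in electronic energy at M06-2X/6-311+G(d,p)//B3LYP-D3(BJ)/def2-SVP in the gas phase. The last returns a reaction energy that comes to 5.7 kcal/mol between the reactant and the product, each at its lowest located minimum, in electronic energy at ωB97X-D/def2-TZVP//B3LYP-D3(BJ)/def2-SVP in the gas phase.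

Back to the saddle point, with one question left: by how much does each barrier differ from the one at the level where the geometry was found, and in which direction? Take the levels in the same order as before. For the first single point, set against B3LYP-D3(BJ)/def2-SVP, B3LYP/6-31G(d)//B3LYP-D3(BJ)/def2-SVP moves the barrier, counted from the reactant at its lowest located minimum, by 0.1 kcal/mol: the two values count as about the same; both barriers are in electronic energy in the gas phase. For the next, set against B3LYP-D3(BJ)/def2-SVP, B3LYP-D3(BJ)/def2-TZVP//B3LYP-D3(BJ)/def2-SVP lowers the barrier, counted from the reactant at its lowest located minimum, by 1.8 kcal/mol; both barriers are in electronic energy in the gas phase. For the third, set against B3LYP-D3(BJ)/def2-SVP, M06-2X/6-311+G(d,p)//B3LYP-D3(BJ)/def2-SVP raises the barrier, counted from the reactant at its lowest located minimum, by 2.9 kcal/mol; both barriers are in electronic energy in the gas phase. And for the last, set against B3LYP-D3(BJ)/def2-SVP, ωB97X-D/def2-TZVP//B3LYP-D3(BJ)/def2-SVP raises the barrier, counted from the reactant at its lowest located minimum, by 3.6 kcal/mol; both barriers are in electronic energy in the gas phase.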